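`C[C:7](=[S:4])[O:8][c:5]1ccc(C2CC2)cc1>>C[C:7]([S:4][c:5]1ccc(C2CC2)cc1)=[O:8]`

`C[C:7](=[S:4])[O:8][c:5]1ccc(-c2cc(F)cc(F)c2)cc1>>C[C:7]([S:4][c:5]1ccc(-c2cc(F)cc(F)c2)cc1)=[O:8]`

As drawn, from left to right, either reaction is a 1,3 shift of an aryl group from oxygen to sulfur in O-aryl thiono compounds.

What stays the same in the cyclopropyl member and the 3,5-difluorophenyl member is the reacting core. In each reactant, C7 bears a methyl group, a double bond to S4 and a single bond to O8, and O8 is attached to C5, a carbon of a benzene ring. Each reactant is an aryl thionoacetate. In both reactions the C5-S4 bond forms and the C5-O8 bond breaks. The O8-C7 bond rises to a double bond, and the C7-S4 bond drops to a single bond.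

The one group that is changed stands on the ring carbon para to C5. In the cyclopropyl member, that carbon bears a saturated three-membered ring, attached through one of its carbons. In the 3,5-difluorophenyl member, it bears a second benzene ring, attached by a carbon-carbon single bond, with a fluorine atom on each of the two positions meta to that link. The changed group therefore sits on no reacting atom and next to none: two ring atoms stand between its point of attachment and C5. None of its own bonds forms or breaks.

Each product is an isomer of its reactant: the acetyl thioester of a para-substituted thiophenol, with the changed group still in its place on the ring.

No structure is optimised anew for the other kind of energy: geometries and harmonic frequencies are those of B3LYP-D3(BJ)/def2-SVP; all barriers here come from one level, B3LYP-D3(BJ)/def2-SVP, in the gas phase; no lower barrier is named where the two lie within 1.0 kcal/mol; for either member a barrier is the height above the reactant at its lowest located minimum; for the free energies every molecule counts as an ideal gas at 1 atm and 298.15 K.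

The cyclopropyl member comes to a barrier of 42.7 kcal/mol in electronic energy, the 3,5-difluorophenyl member to one of 41.2 kcal/mol; the gap is 1.5 kcal/mol, and the lower barrier is the 3,5-difluorophenyl member's.

The cyclopropyl member's barrier stands at 41.6 kcal/mol and the 3,5-difluorophenyl member's at 39.8 kcal/mol in free energy: the 3,5-difluorophenyl member has the lower barrier, by 1.8 kcal/mol.

The change from electronic energy to free energy moves the cyclopropyl member's barrier by -1.1 kcal/mol and the 3,5-difluorophenyl member's by -1.4 kcal/mol; the gap between the two, counted as the 3,5-difluorophenyl member's barrier less the cyclopropyl member's, changes from -1.5 kcal/mol to -1.8 kcal/mol, by 0.3 kcal/mol.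

With 43 pairs of 48 reactions of this class counted, a gap moves by 0.3 kcal/mol in the median where a barrier moves by 1.2 kcal/mol (sizes alone), and by 0.5 kcal/mol or less in eight pairs of ten; of the 13 pairs whose gap is called in electronic energy, the order in free energy is the same in 12, the reverse in none and too close to call in 1; this pair is among those counted.

When a further pair of the class is taken up, what the gap is in electronic energy serves as the estimate in free energy, and eight of ten stay within 0.5 kcal/mol of that; the barriers themselves move at least twice as far: 1.2 kcal/mol in the median against 0.3 kcal/mol; the 0.5 kcal/mol comes from the spread of the gaps' moves and says nothing of the error of the harmonic treatment.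

The gap of this pair moves by 0.3 kcal/mol, which lies within the 0.5 kcal/mol that covers eight cases of ten; and the order stands: the lower barrier is the 3,5-difluorophenyl member's in electronic energy and in free energy.

How often such an estimate holds was counted on some computed cases of the class; for further cases it may hold less often.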